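Which bonds change in the step `COC(=O)[C:4]1=[CH:9][C@@H:1]2C[C@H](c3ccco3)[C@H:5]1[O:8][C:6]2=O>>COC(=O)[C:4]1=[CH:5][C@@H](c2ccco2)C[CH:1]=[CH:9]1.O=[C:6]=[O:8]`, and what barrier does the calculation give for it? C5 carries O8 and one hydrogen, and its two carbon neighbours are C4, which bears the methyl ester group, and the ring carbon that bears the furyl group. C1 carries C6, the carbonyl carbon of the ring ester, and one hydrogen; its other carbon neighbours are C9, a ring carbon with one hydrogen, and a methylene carbon that stands between C1 and the furyl-bearing carbon. The step drawn here, read from left to right, is a retro-Diels-Alder loss of carbon dioxide from the bicyclic adduct of a 2-pyrone and an alkene. The reactant is a bicycle with C1 and C5 as bridgeheads, and three bridges of two atoms join them: C9 and C4, linked by the ring double bond; C6 and O8, the ester bridge; and the pair of saturated carbons. Two bonds break: C1-C6, which frees the carbonyl carbon from the carbocycle, and C5-O8, which frees the ester oxygen. C6 and O8 leave as carbon dioxide, in which O8-C6 rises to a double bond. In the ring that stays, C9-C4 drops to a single bond, while C1-C9 and C4-C5 each rise to a double bond. C1 and C5 are now alkene carbons, each with one hydrogen. The product is a six-membered carbocycle with a diene unit. Electronic energies in the gas phase, barriers from the reactant at its lowest located minimum; both levels on geometries from B3LYP-D3(BJ)/def2-SVP. At B3LYP-D3(BJ)/def2-SVP this step's barrier is 34.0 kcal/mol, at ωB97M-V/def2-TZVP 40.2 kcal/mol: a move by +6.2 kcal/mol. Its class, 244 steps computed alike, has a median of +6.9 kcal/mol for that change, with eight of ten from +6.3 kcal/mol to +7.3 kcal/mol: this step lies under the lower end of that span. What carries over to a next step computed alike is the barrier at B3LYP-D3(BJ)/def2-SVP plus the class's median, with an allowance of 0.6 kcal/mol, as an estimate of the barrier at ωB97M-V/def2-TZVP: the sum lay that near in eight of ten or more of the steps counted. This step's own barriers, 34.0 kcal/mol at B3LYP-D3(BJ)/def2-SVP and 40.2 kcal/mol at ωB97M-V/def2-TZVP, differ by 6.2 kcal/mol; with the median added the sum reads 40.9 kcal/mol and misses by 0.7 kcal/mol: outside the allowance. The 244 steps counted include this step.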